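The bonds to be made and broken are read from the reaction `CN(C)C(=O)[C@@]1(C)C[C@H:2]2[N:3]=[N:9][C@@H:1]1[CH:7]=[N:5]2>>CN(C)C(=O)[C@@]1(C)C[CH:2]=[N:5][CH:7]=[CH:1]1.[N:9]#[N:3]`: C1-N9 and N3-C2 break, and no bond has to be made between atoms that were apart. The step drawn here, read from left to right, is a retro-Diels-Alder loss of dinitrogen from the bicyclic adduct of an azine and an alkene. The reactant `CN(C)C(=O)[C@@]1(C)C[C@@H:2]2[N:5]=[CH:7][C@H:1]1[N:9]=[N:3]2` is a bicycle with C1 and C2 as its bridgeheads. Three bridges of two atoms each join them: N9 and N3, linked by a nitrogen-nitrogen double bond; C7 and N5, linked by a carbon-nitrogen double bond; and a carbon bridge made of a quaternary carbon bonded to C1 and a methylene group bonded to C2. Any two of these bridges close a six-membered ring with the bridgeheads, so the bicycle holds three such rings. C1 carries one hydrogen, and its other three bonds go to N9, C7 and the quaternary carbon. C2 also carries one hydrogen, and its other three bonds go to N3, N5 and the methylene group. C7 carries one hydrogen as well. The quaternary carbon bears a methyl group and a dimethylamide group, attached through the carbonyl carbon, and the amide nitrogen carries two methyl groups. The two carbons that lose a bond to nitrogen therefore have different neighbours in the carbon bridge: a quaternary carbon beside C1 and a methylene group beside C2. When C1-N9 and N3-C2 break, N9 and N3 leave as dinitrogen `[N:9]#[N:3]`, and N9-N3 becomes the triple bond of that molecule. The atoms that remain stay in one ring, `CN(C)C(=O)[C@]1(C)[CH:1]=[CH:7][N:5]=[CH:2]C1`, a six-membered ring made of C1, C7, N5, C2, the methylene group and the quaternary carbon. N5 is the one nitrogen left in it, and it stands between C2 and C7. In the same step, C1-C7 rises to a double bond, C2-N5 rises to a double bond, and N5-C7 drops to a single bond. The hydrogens on C1, C2 and C7 stay where they are, and the quaternary carbon keeps its methyl and dimethylamide groups and its bonds to C1 and the methylene group. How far a bond has come means the share that it has made of its change in Wiberg bond order between the path's two ends; energies are electronic, at B3LYP-D3(BJ)/def2-SVP, in the gas phase, counted from the minimum at the reactant end of the path. The step has a barrier of 7.4 kcal/mol and a reaction energy of -35.5 kcal/mol. At the saddle point C1-N9 measures 1.87 Å (bond order 0.56) and N3-C2 measures 1.78 Å (bond order 0.60). The 376 steps of its class, computed alike, have a median of 39% for how far the two breaking bonds have come at the saddle point, and eight of ten lie between 36% and 42%; here it is 38% on the mean: this step lies inside that span. Cut in two at their median reaction energy, -35.3 kcal/mol, these steps stand so: the more downhill half has its saddle points at a median of 38%, the other half at 39%: within a point of each other: in this class the two halves do not part; this step is of the more downhill half. Its class beside two others computed alike, in the order of their median reaction energies; each gives that median and the median of how far the bonds have come at the saddle points: this step's own class, 376 steps: -35.3 kcal/mol, 39%; 407 steps of the kind a 1,3-dipolar cycloaddition of a nitrone to an alkene: -20.2 kcal/mol, 39%; 276 steps of the kind a retro-hetero-Diels-Alder loss of sulfur dioxide from a sultine to a diene: +7.3 kcal/mol, 55%. On a next step of this step's class allow for 3 points to either side of the class's median: eight of ten or more of its steps lie within that.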